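The forecaster had a limited view of this case: the two structures, the bonds that change, the level, the medium and the question asked. It saw no number of the calculation. The reaction as drawn is `FC(F)[N+:3]#[C-:7].CO[c:8]1[n:6][n:11][c:9](OC)[n:10][n:4]1>>CO[C@:8]12[C:7](=[N:3]C(F)F)[C@:9](OC)([N:11]=[N:6]1)[N:10]=[N:4]2`. The step drawn here, read from left to right, is a [4+1] cycloaddition of an isocyanide to a 1,2,4,5-tetrazine. In what follows, partner A is `[C-:7]#[N+:3]C(F)F`, which bears N3 and C7, and partner B is `CO[c:8]1[n:6][n:11][c:9](OC)[n:10][n:4]1`, which bears N4, N6, C8, C9, N10 and N11.

The drawing alone settles several things. The ring of partner B has six atoms, four nitrogens and two carbons. C8 and C9 stand opposite one another in that ring, and each bears a methoxy group. In partner A, C7 is the terminal carbon, and N3 carries the difluoromethyl group. Both bonds that form, C7-C8 and C7-C9, end on C7, so a single atom comes to bridge the ring. In the product, N4-N10 and N11-N6 are drawn as double bonds, each linking C8 to C9, and C7 is double-bonded to N3.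

The forecaster reasoned that the methoxy groups would feed electron density into the ring and make it a poorer acceptor. It reasoned that this should raise the barrier relative to an unsubstituted or ester-bearing ring. The forecaster thought that the difluoromethyl group would weaken the donor role of C7. It concluded that the barrier should lie above that of very electron-poor tetrazines. The forecaster pictured the isocyanide approaching with its axis tilted toward one ring carbon. It expected that tilt to give a markedly asynchronous transition state. It expected C7-C8 to be the shorter of the two forming bonds at that point. The ring should have started to pucker only modestly, and the forecaster concluded that the transition state would be central.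

The optimised saddle point has a single imaginary frequency of 341i cm-1. Along the path the bonds change in one stage. On the C8 side of the isocyanide carbon, the structure shows C7-C8 at 2.09 Å at the transition state. The forecast of 2.15 Å for C7-C8 was 0.06 Å too long, which counts as a hit. On the C9 side, the structure shows C7-C9 at 1.95 Å. The forecast of 2.45 Å for C7-C9 was 0.50 Å too long. The guess that C7-C8 would be the shorter forming bond did not hold, though C8 and C9 are equivalent in partner B as drawn. The bicyclic skeleton then has C7-C8 at 1.56 Å at the product end of the path and C7-C9 at 1.57 Å.

The energies come next. The level is ωB97M-V/def2-TZVP//B3LYP-D3(BJ)/def2-SVP in the gas phase, the energies are given in electronic energy and a barrier is counted from the complex of the two partners, unless something else is named. The step as a whole comes to a 5.2 kcal/mol reaction energy at ωB97M-V/def2-TZVP//B3LYP-D3(BJ)/def2-SVP in the gas phase, in electronic energy, between the minima at the two ends of the path. On distortion and interaction, the 2.7 kcal/mol of electronic energy to distort partner A, the 30.2 kcal/mol of electronic energy to distort partner B and the electronic interaction energy of -15.0 kcal/mol between them add up to the barrier of 17.9 kcal/mol in electronic energy above the separated molecules at B3LYP-D3(BJ)/def2-SVP in the gas phase. The step itself requires a 28.9 kcal/mol barrier at ωB97M-V/def2-TZVP//B3LYP-D3(BJ)/def2-SVP in the gas phase, in electronic energy, above the complex of the two partners. The blind forecast of 24.0 kcal/mol for the barrier in electronic energy above the complex of the two partners at ωB97M-V/def2-TZVP//B3LYP-D3(BJ)/def2-SVP in the gas phase was 4.9 kcal/mol too low.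

What remains is the look of the saddle point. The bond orders are of Wiberg's kind, in the IAO basis and the charges are IAO charges, at B3LYP-D3(BJ)/def2-SVP. In the flow of charge, partner A has given up 0.09 e of charge at the transition state, and partner B has taken up 0.09 e of charge at the transition state. The bonds that are forming show C7-C8 with a bond order of 0.33 at the transition state and C7-C9 with a bond order of 0.41. Within the ring, the nitrogen pairs show N4-N10 with a bond order of 1.55 and N11-N6 with a bond order of 1.64. Around C8 the structure has C8-N4 with a bond order of 1.18 and C8-N6 with a bond order of 1.14, and around C9 it has N10-C9 with a bond order of 1.16 and C9-N11 with a bond order of 1.12. The isocyanide keeps C7-N3 with a bond order of 2.36. Measured against the two ends of the path, C7-C8 stands at 39% of its change in bond order, and C7-C9 stands at 49% of its change in bond order. On average the two forming bonds stand at 44% of their change in bond order. The two bonds have a synchronicity of 0.89 at the transition state. The blind forecast that the transition state would be central holds: the transition state is central.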